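`CC[N-:6]/[N+:9](C)=[N:2]/C.FC(F)[C:7]#[CH:1]`

What does one fluorine in place of one hydrogen, on the group at C7, do to this ring closure? Let us put the reaction on the board, with the difluoromethyl member to start: `CC[N-:6]/[N+:9](C)=[N:2]/C.FC(F)[C:7]#[CH:1]>>CC[N:6]1[N:9](C)[N:2](C)[C:7](C(F)F)=[CH:1]1`. The trifluoromethyl member runs the same way, with `[CH:1]#[C:7]C(F)(F)F` in place of `[CH:1]#[C:7]C(F)F`, and everything else stays untouched. One molecule brings a chain of three nitrogens, N6, N9 and N2, and the other brings a triple bond between C7 and C1. Two bonds form, N2-C7 and N6-C1. N2-N9 drops to a single bond, and C7 and C1 end up joined by a double bond. The product `CCN1C=C(C(F)F)N(C)N1C` holds a five-membered ring of three nitrogens and two carbons.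

Where does the change sit? Directly on C7, an atom that takes on one of the new bonds. The group there carries two fluorines and a hydrogen in one member, and three fluorines in the other. That placing opens several questions for us. What happens to the barrier? How far has N2-C7 come in each member at the transition state, and how far has N6-C1 come at the other carbon? What charge sits on C7? Where does each reaction end?

The barrier comes next, and we begin with how we count: energies are given in electronic energy at ωB97M-V/def2-TZVP//B3LYP-D3(BJ)/def2-SVP in the gas phase, unless something else is named, and a barrier is counted from the separated molecules. In the calculation, from the trifluoromethyl member to the difluoromethyl member the barrier in electronic energy above the separated molecules at ωB97M-V/def2-TZVP//B3LYP-D3(BJ)/def2-SVP in the gas phase goes up by 1.8 kcal/mol, from 19.2 kcal/mol to 21.0 kcal/mol.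

Now we look at the two transition states, one member beside the other. For the bonds and atoms, by bond order is meant the Wiberg bond order in the IAO basis, by charge the IAO charge, at B3LYP-D3(BJ)/def2-SVP. On the computed paths, the transition state is early in both members. We begin with N2-C7, the bond on the carbon that bears the group, and then take N6-C1 at the other end of the triple bond, along with the charges on the nitrogens and on C1. Side by side, the two members are about the same in the share of its change in bond order that N2-C7 has made, the share of its change in bond order that N6-C1 has made, the charge on N2, the charge on N6 and the charge on C1, all at the transition state.

One reacting atom remains on our list: C7 itself. What charge does the calculation place there? The charge on C7 at the transition state of the difluoromethyl member, -0.11 e, is more positive than that at the transition state of the trifluoromethyl member, -0.14 e.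

Then we move to the end of the step, the closed ring with its group still on C7. For the relaxed molecules on both sides, the reaction energy in electronic energy between the separate, relaxed molecules of the two sides at ωB97M-V/def2-TZVP//B3LYP-D3(BJ)/def2-SVP in the gas phase for the difluoromethyl member, -58.4 kcal/mol, is higher than that for the trifluoromethyl member, -60.3 kcal/mol.

We take one last look at the two barriers: in the calculation, the barrier in electronic energy above the separated molecules at B3LYP-D3(BJ)/def2-SVP in the gas phase for the difluoromethyl member, 15.6 kcal/mol, is higher than that for the trifluoromethyl member, 14.0 kcal/mol.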